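Which bonds change in the step `C[CH2:2][C@@H:3](CCC#N)[N+:5](C)(C)[O-:6]>>C/[CH:2]=[CH:3]/CCC#N.C[N:5](C)[OH:6]`, and what does the calculation give for its barrier?

The bond H2-O6 has to be made, while H2-C2 and C3-N5 have to be broken. The step drawn here, read from left to right, is a Cope elimination.

The reactant `C[CH2:2][C@@H:3](CCC#N)[N+:5](C)(C)[O-:6]` is a tertiary amine oxide. N5 is bound to two methyl groups, C3 and O6, and bears a formal positive charge; O6, bound to N5 alone, bears a formal negative charge. C3 is a stereocentre, with one hydrogen, N5, C2 and a chain of two methylene groups that ends in a cyano group. C2 is a methylene carbon bound to a methyl group, C3, H2 and a second hydrogen. H2 passes from C2 to O6 within this one molecule, and two products result. In the alkene `C/[CH:2]=[CH:3]/CCC#N`, C2-C3 rises to a double bond, drawn trans: C2 now bears the methyl group and one hydrogen, and C3 the cyano-ended chain and one hydrogen. In the other product, `C[N:5](C)[OH:6]`, N5 is neutral and O6 bears the former H2 as a hydroxyl group.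

Both barriers are electronic energies in the gas phase, counted from the reactant at its lowest located minimum, on geometries from B3LYP-D3(BJ)/def2-SVP. -0.6 kcal/mol: by so much this step's barrier moves from M06-2X/def2-TZVP, 28.7 kcal/mol, to ωB97M-V/def2-TZVP, 28.1 kcal/mol. The moves of 81 steps computed alike in its class have the median -0.7 kcal/mol; eight of ten are found in the span from -1.0 kcal/mol to 0.0 kcal/mol: this step lies inside that span. Take what M06-2X/def2-TZVP gives for the barrier of a next step computed alike, add the class's median, and the result estimates the ωB97M-V/def2-TZVP barrier within an allowance of 0.7 kcal/mol: in eight of ten cases or more a counted step stayed within the allowance. With nothing added this step's barriers at M06-2X/def2-TZVP and at ωB97M-V/def2-TZVP lie 0.6 kcal/mol apart; after the median is added the sum, 28.0 kcal/mol, stands 0.1 kcal/mol away, within the allowance. None of the 81 steps counted is this step.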